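Bonds to make and break in `C[C:7]1(C)[NH:5][C:4](O)(O)[CH2:9]1>>O[C:4](O)=[CH2:9].C[C:7](C)=[NH:5]`: the four to watch are C7-C9, C4-N5, C4-C9 and C7-N5. The steps of its class are taken from two public data sets and computed anew: those in which the same pattern of bonds between the same elements forms, breaks and changes in order.

Note to self, start with the left-hand side. The reactant is a saturated four-membered ring with three carbons and one nitrogen. Going round it: N5 is joined to C4, C4 to C9, C9 to C7, and C7 back to N5. C4 carries two hydroxyl groups, so this carbon is bound to one nitrogen and two oxygens. C7 carries two methyl groups and no hydrogen. C9 is the ring's methylene, with two hydrogens, and N5 bears one hydrogen. No atom has a formal charge, here or on the right-hand side.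

Now the changes. C7-C9 breaks and C4-N5 breaks. These two sit opposite each other in the ring and share no atom, so each of the four ring atoms has one of its ring bonds broken. Nothing is joined that was apart on the left: no bond appears between atoms that were unbonded. The remaining two ring bonds stay, and in the same step C4-C9 rises to a double bond and C7-N5 rises to a double bond. At the saddle point the reacting atoms form a ring of four atoms.

No hydrogen changes place, and the methyl and hydroxyl groups stay on their carbons. The ring is gone and one molecule has become two: an alkene with both hydroxyl groups on C4 and a bare methylene at C9, and the imine of acetone, with its two methyl groups on C7 and one hydrogen on N5.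

The geometries come from B3LYP-D3(BJ)/def2-SVP; the barriers, electronic energies in the gas phase, count from the minimum at the reactant end of the path. The barrier of this step: 68.3 kcal/mol at M06-2X/def2-TZVP; 68.5 kcal/mol at ωB97M-V/def2-TZVP; the move, +0.2 kcal/mol. The 85 steps of its class computed alike show +0.6 kcal/mol in the median for that change, eight of ten between -0.3 kcal/mol and +1.7 kcal/mol: this step lies inside that span. In eight of ten or more of these steps the class's median, added to the barrier at M06-2X/def2-TZVP, gave the barrier at ωB97M-V/def2-TZVP to within 1.1 kcal/mol: on a next step of the class computed alike allow for that much. This step's own sum, 68.9 kcal/mol, misses its barrier at ωB97M-V/def2-TZVP by 0.4 kcal/mol: within the allowance; without the median added the miss is 0.2 kcal/mol; this step is one of the 85 steps counted.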